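Which bonds are new, and which have changed, when the two molecules in `C[C:6]#[N+:8][CH2-:7].C1C[C:4](=[O:1])C1>>C[C:6]1=[N:8][CH2:7][O:1][C:4]12CCC2` combine?

As drawn, from left to right, this step is a 1,3-dipolar cycloaddition of a nitrile ylide to a carbonyl group.

A methyl group sits on C6 of the ylide, and C6 is triple-bonded to N8, which bears the formal positive charge. C7, at the other end of the ylide, is a methylene carbon with the formal negative charge. The other molecule is cyclobutanone: C4 is the carbonyl carbon, double-bonded to O1, and has a ring methylene group on either side. The product is a neutral spiro compound. Its new five-membered ring runs through C4, C6, N8, C7 and O1, and C4 is shared with the four-membered ring. Two bonds form: C6-C4 and C7-O1. No bond breaks. C4-O1 drops to a single bond, and the carbon-nitrogen triple bond of the ylide is a double bond in the product.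

Electronic energies in the gas phase are used throughout; a reaction energy is the difference between the separate, relaxed molecules of the two sides; the two levels differ in how the energy is computed, not in the structures: the geometries are those of B3LYP-D3(BJ)/def2-SVP. The reaction energy of this step is -54.3 kcal/mol at B3LYP-D3(BJ)/def2-SVP, -60.7 kcal/mol at ωB97M-V/def2-TZVP: the reaction energy shifts by -6.4 kcal/mol. In this class, with 51 steps counted, the median shift is -6.0 kcal/mol, with eight of ten between -6.5 kcal/mol and -5.2 kcal/mol; this step is among those counted and lies inside that span. For a further step in this class, the estimate of the reaction energy at ωB97M-V/def2-TZVP is the value at B3LYP-D3(BJ)/def2-SVP less 6.0 kcal/mol, with a margin of 0.8 kcal/mol, that span's farthest reach from its median; that margin is on the change of level alone. Worked on this step, -54.3 kcal/mol less 6.0 kcal/mol makes -60.3 kcal/mol; at ωB97M-V/def2-TZVP the calculation gives -60.7 kcal/mol, 0.4 kcal/mol away, inside the margin.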